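The reactant `CC(=O)N[CH:9]1[CH:3]=[CH:7][CH:2]=[CH:8]1` is a five-membered carbon ring with two double bonds and one saturated carbon, C9. That carbon bears the hydrogen H9 and the nitrogen of an acetamido group. Its ring neighbours are C3 on one side and C8 on the other, each the end of a double bond. In the product `CC(=O)N[C:9]1=[CH:3][CH:7]=[CH:2][CH2:8]1` the hydrogen stands on C8, and C9 still bears the nitrogen.

Which bonds must change? The whole step is `CC(=O)N[C@H:9]1[CH:3]=[CH:7][CH:2]=[CH:8]1>>CC(=O)N[C:9]1=[CH:3][CH:7]=[CH:2][CH2:8]1`. H9-C9 breaks and H9-C8 forms. Within the ring, C9-C3 rises to a double bond and C3-C7 drops to a single bond. Likewise C7-C2 rises to a double bond and C2-C8 drops to a single bond. The acetamido group takes no part as drawn.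

What would one expect from these structures alone? The forecaster pictured the hydrogen shared between the two neighbouring ring carbons at the top of the path. It reasoned that losing the old bond to hydrogen and making the new one would therefore go together. The forecaster judged that the symmetry of such a shift should put the transition state in the middle of the path. It expected a smooth passage in a single stage, with no intermediate on the way. For the height, the forecaster reasoned that the nitrogen lone pair could feed into C9 as the hydrogen leaves. It thought that the barrier should for this reason come out somewhat under that of the ring without a substituent.

Before the path is followed, two conventions: the level is B3LYP-D3(BJ)/def2-SVP in the gas phase and the energies are given in electronic energy, unless something else is named; a barrier is counted from the minimum at the reactant end of the path. In addition, by bond order is meant the Wiberg bond order in the IAO basis.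

Where does the hydrogen stand on the way up? The thing to look at is its distance to each of the two carbons: at 22% of the stretch of the path in which the bonds change the electronic energy at B3LYP-D3(BJ)/def2-SVP in the gas phase is 18.0 kcal/mol above the minimum at the reactant end of the path, with H9-C8 at 1.61 Å (bond order 0.14), H9-C9 at 1.17 Å (0.71).

Where is the top of the path? In the calculation, the transition state lies at 46% of the stretch of the path in which the bonds change. At that place H9-C9 and H9-C8 are about equally far along at the transition state. On the position, the blind forecast that the transition state would be central holds: judged by how far the bond changes have come, the transition state is central.

How high is it? The climb comes out as a barrier of 24.4 kcal/mol in electronic energy above the minimum at the reactant end of the path at B3LYP-D3(BJ)/def2-SVP in the gas phase. On the same geometries the second method gives a barrier of 25.2 kcal/mol in electronic energy above the minimum at the reactant end of the path at ωB97M-V/def2-TZVP//B3LYP-D3(BJ)/def2-SVP in the gas phase. As for the height, the blind forecast of 23.0 kcal/mol for the barrier in electronic energy above the minimum at the reactant end of the path at B3LYP-D3(BJ)/def2-SVP in the gas phase was 1.4 kcal/mol too low, which counts as a hit.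

What does the other side of the top look like? The same two distances are worth reading again: at 74% of the stretch of the path in which the bonds change the electronic energy at B3LYP-D3(BJ)/def2-SVP in the gas phase is 14.1 kcal/mol above the minimum at the reactant end of the path, with H9-C8 at 1.17 Å (bond order 0.73), H9-C9 at 1.59 Å (0.14).

How do the two bonds to hydrogen share the stretch? For the new bond, H9-C8 reaches half of its change at 51% of the stretch of the path in which the bonds change. For the old one, H9-C9 reaches half of its change at 47% of that stretch. The sequence: the blind forecast that the two bonds would change together along the path is left without a verdict here.

One question remains, the shape of the path. The forecast that the path would run in one stage holds: along the path the bonds change in one stage.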